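What could the forecaster see, and what was hidden from it? It saw two drawn molecules, the list of bonds that change, and the question; no energy, no length and no bond order lay before it. To name the two: partner A is `[CH2:2]=[CH:7]/[CH:8]=[CH:4]/C`, which bears C2, C4, C7 and C8, and partner B is `O=C1[CH:3]=[CH:5]C(=O)C(F)=C1`, which bears C3 and C5. As drawn, C2-C3 forms and C4-C5 forms, and a six-membered carbon ring closes onto the quinone ring. C4 carries a methyl group, C2 is a plain methylene end, and C3 and C5 each stand next to a carbonyl group.

The forecaster reasoned that two carbonyl groups and a distant fluorine should make partner B a strong acceptor. It thought that the methyl group would help partner A to donate. The forecaster concluded that such a pair should meet a barrier on the low side for a cycloaddition. The forecaster judged C3 and C5 to be electronically alike, so that any imbalance would come from partner A. It reasoned that the unsubstituted C2 would come closer to its partner atom than the methyl-bearing C4 would. With both new bonds still long, the forecaster expected an early transition state.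

What has to be known before any energy means something? The geometry of the saddle point. The reacting atoms form a ring of six there, in the exo arrangement, and the optimised structure vibrates with a single imaginary frequency of 405i cm-1. How close has the methylene end come? The saddle point has C2-C3 at 2.08 Å at the transition state. On this distance, the forecast of 2.20 Å for C2-C3 is 0.12 Å longer than the calculated value and counts as a hit. And the methyl-bearing end? There the structure shows C4-C5 at 2.45 Å. The forecast of 2.50 Å for C4-C5 is 0.05 Å longer than the calculated value and counts as a hit.

A length alone does not say how much bond there is. A convention is needed: the charges are IAO charges and the bond orders are of Wiberg's kind, in the IAO basis, at B3LYP-D3(BJ)/def2-SVP. By that count, C2-C3 has covered 46% of the way to its product bond order at the transition state, and C4-C5 has covered 28% of the way to its product bond order. Over both, the two forming bonds have made 37% of their change in bond order on average. Where, then, does the saddle point lie on the way from reactants to product? The blind forecast that the transition state would be early holds: the transition state is early.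

Does charge pass between the two molecules? In the calculation, partner A has given up 0.22 e of charge at the transition state. The frontier orbitals belong beside that number: the gap from the HOMO of partner A to the LUMO of partner B at B3LYP-D3(BJ)/def2-SVP, 2.3 eV, is smaller than the gap from the HOMO of partner B to the LUMO of partner A at B3LYP-D3(BJ)/def2-SVP, 7.0 eV.

How high is the climb? A convention again comes before the figure: energies are given in electronic energy at ωB97M-V/def2-TZVP//B3LYP-D3(BJ)/def2-SVP in the gas phase, unless something else is named, and a barrier is counted from the separated molecules. How much does the choice of functional matter? On that, on the geometries optimised at B3LYP-D3(BJ)/def2-SVP, the saddle point's and those of the minima on both sides, the barrier in electronic energy above the separated molecules in the gas phase comes to 6.3 kcal/mol at B3LYP-D3(BJ)/def2-SVP, 5.9 kcal/mol at B3LYP-D3(BJ)/6-31G(d), 10.6 kcal/mol at M06-2X/6-311+G(d,p), 14.5 kcal/mol at ωB97X-D/def2-TZVP and 14.0 kcal/mol at ωB97M-V/def2-TZVP. As to the height, the blind forecast of 14.0 kcal/mol for the barrier in electronic energy above the separated molecules at ωB97M-V/def2-TZVP//B3LYP-D3(BJ)/def2-SVP in the gas phase is exactly the calculated value and counts as a hit.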